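The groups on and next to the reacting atoms can be read off the reaction as drawn: `COC(=O)[C:2]1=[C:4](OC)[CH2:3][O:1][C:9](=O)[CH2:7]1>>COC(=O)[C:2]([C:4](OC)=[CH2:3])=[CH2:7].O=[C:9]=[O:1]`. As drawn, from left to right, this step is a retro-hetero-Diels-Alder loss of carbon dioxide from a 3,6-dihydro-2-pyranone to a diene.

What stands at each reacting atom? The reactant is a six-membered ring of C2, C4, C3, O1, C9 and C7. C2 carries a methyl ester group, C4 carries a methoxy group, and these two carbons share the double bond of the ring. C3 and C7 are methylene carbons. C3 is bonded to the ring oxygen O1, and C7 is bonded to C9. C9 is the carbonyl carbon of the ring and bears O1 as well as its carbonyl oxygen.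

Which bonds break? C7-C9 and C3-O1 break, and the ring opens at these two places. C9 leaves with both its oxygens as `O=[C:9]=[O:1]`, and O1-C9 rises to a double bond.

What becomes of the remaining four carbons? C7-C2 and C4-C3 each rise to a double bond, and C2-C4 drops to a single bond. The diene `[CH2:3]=[C:4](OC)[C:2](=[CH2:7])C(=O)OC` has C7 and C3 at its two ends.

Every barrier is taken from the reactant at its lowest located minimum; barriers are told in electronic energy, at B3LYP-D3(BJ)/def2-SVP; a solvent model enters by single points alone, on the geometries optimised in the gas phase. The barrier of this step is 47.3 kcal/mol in the gas phase, 44.8 kcal/mol in a conductor-like polarizable continuum model of toluene; the shift with the change of medium is -2.5 kcal/mol. With 493 steps of this class counted, the shifts centre on a median of -1.2 kcal/mol, with eight of ten inside -2.2 kcal/mol to -0.4 kcal/mol; this step, itself counted, lies below that span. As for a further step of this class, take 1.2 kcal/mol off the value in the gas phase, and the result estimates that step's barrier in the conductor-like model of toluene, plus or minus 1.0 kcal/mol (so far does the span reach from its median); that margin is on the change of medium alone; at 1.0 kcal/mol the margin is over half of the median's 1.2 kcal/mol: the rule says which way the barrier shifts rather than how far. With this step's own numbers the rule reads 47.3 kcal/mol less 1.2 kcal/mol, or 46.1 kcal/mol, and the calculation in the conductor-like model of toluene has 44.8 kcal/mol, and that leaves 1.3 kcal/mol, outside the margin; without the 1.2 kcal/mol of the rule the gap is 2.5 kcal/mol.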